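The labels on `C[N:4]([N:2]=O)[CH:9](C)[CH2:6]C>>C/[N:4]=[CH:9]\C.C[CH2:6][N:2]=O` mark the bonds that have to be made and broken. What changes in this step is this: a carbon-nitrogen bond forms, a carbon-carbon bond breaks, a nitrogen-nitrogen bond breaks and a carbon-nitrogen single bond becomes a double bond; the class of this step holds steps that start from one molecule, taken from a public data set and computed anew, that share one pattern of such changes with it. For the class it counts which bonds change and which of them share an atom, nothing else in the molecule; no member has more than 9 non-hydrogen atoms. The reactant `C[CH2:6][CH:9](C)[N:4](C)[N:2]=O` is an uncharged nitrosamine with three substituents on N4: a methyl group, the nitroso nitrogen N2 and the secondary carbon C9. Apart from N4, the sole neighbour of N2 is an oxygen atom, joined to it by a double bond. C9 bears a hydrogen, a methyl group and the methylene carbon C6, and C6 carries a terminal methyl group. C9 and its substituents therefore make up a sec-butyl group on N4. Between the labelled atoms, N4-N2 breaks, C9-C6 breaks, the new bond C6-N2 forms and C9-N4 rises to a double bond. At the saddle point, the reacting atoms C6, N2, N4 and C9 form a ring of four atoms. One molecule gives two. In the imine `C/[CH:9]=[N:4]\C`, C9 bears a hydrogen and a methyl group, and N4 bears a methyl group. In the nitrosoethane `C[CH2:6][N:2]=O`, N2 bears the oxygen and an ethyl group attached through C6. In this class one molecule passes through the saddle point; level, geometries and harmonic frequencies: B3LYP-D3(BJ)/def2-SVP; an ideal gas, 298.15 K, 1 atm; barriers count from the minimum at the reactant end of the path. Three terms lead from the electronic barrier to the free energy of activation: zero-point energy, thermal enthalpy, and minus the temperature times the entropy, each as a change. This step's barrier: 86.3 kcal/mol in electronic energy, 83.8 kcal/mol in free energy; the correction is -2.5 kcal/mol. Four in five of 55 counted steps of the class show a correction from -4.3 kcal/mol to -1.0 kcal/mol, median -2.7 kcal/mol; this step's correction lies inside that range. On a further step of the class take 2.7 kcal/mol off the electronic barrier and keep a margin of 1.7 kcal/mol: that held in at least four of five counted steps. On this step the rule predicts 83.6 kcal/mol, the calculation finds 83.8 kcal/mol, 0.2 kcal/mol away, inside the margin.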